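I start with what sits on the reacting atoms. The first molecule is `CC(=O)[N-:6][N+:2](C)=[CH2:3]`. N6 carries the acetyl group and a formal minus charge. N2 carries a methyl group and a formal plus charge. C3 is a bare methylene end, double-bonded to N2. N2 stands between the two ends, N6 and C3. The second molecule is `Fc1cccc([C:4]#[CH:7])c1`. C7 is the terminal alkyne carbon, with its one hydrogen. C4 is the inner alkyne carbon, and it carries the aryl ring. A fluorine sits on that ring, and no bond to it changes.

Each molecule offers two reacting ends. That gives two ways to pair them, and I write both down. The first pairing is `CC(=O)[N-:6][N+:2](C)=[CH2:3].Fc1cccc([C:4]#[CH:7])c1>>CC(=O)[N:6]1[N:2](C)[CH2:3][C:4](c2cccc(F)c2)=[CH:7]1`. Here C3-C4 forms and N6-C7 forms. The aryl-bearing carbon ends up bonded to carbon, and I call this the substituted carbon at carbon path. The second pairing is `CC(=O)[N-:6][N+:2](C)=[CH2:3].Fc1cccc([C:4]#[CH:7])c1>>CC(=O)[N:6]1[N:2](C)[CH2:3][CH:7]=[C:4]1c1cccc(F)c1`. Here C3-C7 forms and N6-C4 forms. The aryl-bearing carbon ends up bonded to nitrogen, and this is the substituted carbon at nitrogen path. Both products hold a five-membered ring. In both, C3-N2 drops to a single bond. In both, the triple bond of the alkyne ends as a double bond. So the two paths differ in which alkyne carbon meets which end.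

What could the structures alone suggest? The forecaster reasoned that the acetyl group would pull electron density from N6. It reasoned that the empty orbital of the first molecule would be concentrated on C3. The forecaster expected the filled orbital of the alkyne to have its larger lobe on C7. The forecaster thought that the aryl ring would stabilise positive or radical character on C4 once C7 had bonded. It argued that C3 should take the terminal carbon readily, and that placing the aryl-bearing carbon against C3 would bring it close to the methylated nitrogen. The forecaster judged that any cost at N6 would be paid late on the reaction coordinate. The forecaster expected that the substituted carbon at nitrogen path would have the lower barrier.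

The level is ωB97M-V/def2-TZVP//B3LYP-D3(BJ)/def2-SVP in the gas phase, the energies are given in electronic energy and a barrier is counted from the separated molecules, unless something else is named. Now the barriers themselves. The blind forecast that the substituted carbon at nitrogen path would have the lower barrier does not hold: the barrier in electronic energy above the separated molecules at ωB97M-V/def2-TZVP//B3LYP-D3(BJ)/def2-SVP in the gas phase on the substituted carbon at nitrogen path, 12.0 kcal/mol, and that on the substituted carbon at carbon path, 12.6 kcal/mol, are about the same.

I follow each path to its saddle point. The optimised structure has C3-C4 at 2.36 Å and N6-C7 at 2.15 Å at the transition state of the substituted carbon at carbon path. Its rival shows C3-C7 at 2.15 Å and N6-C4 at 2.57 Å at the transition state of the substituted carbon at nitrogen path.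

Now the gap between the barriers. The barrier in electronic energy above the separated molecules at ωB97M-V/def2-TZVP//B3LYP-D3(BJ)/def2-SVP in the gas phase of the substituted carbon at carbon path and that of the substituted carbon at nitrogen path lie 0.6 kcal/mol apart, which counts as about the same. The substituted carbon at nitrogen path and the substituted carbon at carbon path lie too close to name a winner.

What sets the two transition states apart? I need one more convention: by bond order is meant the Wiberg bond order in the IAO basis, by charge the IAO charge, at B3LYP-D3(BJ)/def2-SVP. Now I ask how far each forming bond has come. At the transition state of the substituted carbon at nitrogen path, C3-C7 is further along than N6-C4. I turn to the other path. N6-C7 and C3-C4 are about equally far along at the transition state of the substituted carbon at carbon path. And where do they stand along the reaction? The transition state is early in both paths.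

Next I look at the two ends of the first molecule. The charge on C3 at the transition state of the substituted carbon at nitrogen path, -0.15 e, and that at the transition state of the substituted carbon at carbon path, -0.15 e, are about the same. The charge on N6 at the transition state of the substituted carbon at carbon path, -0.29 e, is more positive than that at the transition state of the substituted carbon at nitrogen path, -0.34 e. The alkyne carbons come next. I read off a charge of -0.24 e on C7 at the transition state of the substituted carbon at nitrogen path beside a charge of 0.00 e on C4. The rival saddle point has a charge of -0.09 e on C4 at the transition state of the substituted carbon at carbon path beside a charge of -0.16 e on C7.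

Then I go on to the products. The reaction energy in electronic energy between the separate, relaxed molecules of the two sides at ωB97M-V/def2-TZVP//B3LYP-D3(BJ)/def2-SVP in the gas phase on the substituted carbon at nitrogen path, -62.2 kcal/mol, is higher than that on the substituted carbon at carbon path, -64.3 kcal/mol.

I look once more at the barriers, now at the level of the geometries. The barrier in electronic energy above the separated molecules at B3LYP-D3(BJ)/def2-SVP in the gas phase on the substituted carbon at carbon path, 7.6 kcal/mol, is higher than that on the substituted carbon at nitrogen path, 5.6 kcal/mol.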